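`C1C[C:1]([CH3:4])=[C:7]([C:2](C2CC2)=[O:5])C1>>C1C[C:1](=[CH2:4])/[C:7](=[C:2](/C2CC2)[OH:5])C1`

`Fc1cc(F)cc([C:2]([C:7]2=[C:1]([CH3:4])CCC2)=[O:5])c1>>Fc1cc(F)cc(/[C:2](=[C:7]2\CCC[C:1]2=[CH2:4])[OH:5])c1`

Each of the two reactions drawn here, read from left to right, is a [1,5] sigmatropic shift of hydrogen from a methyl group, cis to the carbonyl group, to the oxygen of an enone or enal, giving a dienol.

Both reactions start from the same core: a cyclopentene ring whose double bond joins C1 and C7. C1 carries a methyl group with C4 as its carbon, and C7 carries a carbonyl group made up of C2 and O5. The cyclopropyl member and the 3,5-difluorophenyl member share this core and the same changes of bonds. In each, hydrogen H4 passes from C4 to O5: the O5-H4 bond forms and the C4-H4 bond breaks. Along the chain between those two atoms, the drawn bonds change in turn: C4-C1 rises to a double bond, C1-C7 drops to a single bond, C7-C2 rises to a double bond and C2-O5 drops to a single bond. The one group that differs stands on C2. In the cyclopropyl member it is a cyclopropyl ring, attached through one of its three carbons; in the 3,5-difluorophenyl member it is a benzene ring, attached through one carbon and bearing fluorine at both positions meta to that carbon. C2 is bonded to O5, the atom that receives H4, and to C7. The bond from C2 to the group is drawn single on both sides, and no atom of the group takes part in the bonds that form or break. Each product is a dienol: C1 bears C4 as an exocyclic methylene, and C7 is double-bonded to C2, which holds the hydroxyl group and the group that differs.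

The kind of energy and the medium stay the same throughout: electronic energy, in the gas phase; a gap is called only where it is larger than 1.0 kcal/mol; one set of geometries, from B3LYP-D3(BJ)/def2-SVP, serves both levels; both members' barriers are counted from the reactant at its lowest located minimum. The cyclopropyl member's barrier stands at 29.6 kcal/mol and the 3,5-difluorophenyl member's at 28.0 kcal/mol at B3LYP-D3(BJ)/def2-SVP; between the two lies a gap of 1.6 kcal/mol, the 3,5-difluorophenyl member being the lower. At B3LYP-D3(BJ)/def2-TZVP the calculation gives 30.9 kcal/mol for the cyclopropyl member and 29.7 kcal/mol for the 3,5-difluorophenyl member: the 3,5-difluorophenyl member has the lower barrier, by 1.2 kcal/mol. Going from B3LYP-D3(BJ)/def2-SVP to B3LYP-D3(BJ)/def2-TZVP, the barrier of the cyclopropyl member moves by +1.3 kcal/mol, that of the 3,5-difluorophenyl member by +1.7 kcal/mol: the gap (the 3,5-difluorophenyl member's barrier less the cyclopropyl member's) goes from -1.6 kcal/mol to -1.2 kcal/mol and so moves by 0.4 kcal/mol. Across 199 counted pairs of 138 reactions in this class, by size, the median move is 1.3 kcal/mol for a barrier and 0.2 kcal/mol for a gap, and eight gaps of ten move by 0.5 kcal/mol or less; of the 77 pairs with a called gap at B3LYP-D3(BJ)/def2-SVP the order is the same at B3LYP-D3(BJ)/def2-TZVP for 59, the other way round for none and too close to call for 18; the class's count takes in this pair too. Where a further pair of the class comes in, take the gap at B3LYP-D3(BJ)/def2-SVP as the estimate of the gap at B3LYP-D3(BJ)/def2-TZVP, usually to within 0.5 kcal/mol; against a gap's 0.2 kcal/mol, a barrier's own median move is 1.3 kcal/mol: twice as much or more; these numbers leave aside how near either level comes to the truth. Worked on this pair: a move of 0.4 kcal/mol, within the allowance of 0.5 kcal/mol; the 3,5-difluorophenyl member has the lower barrier at B3LYP-D3(BJ)/def2-SVP and at B3LYP-D3(BJ)/def2-TZVP alike: the order holds.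

How often such an estimate holds was counted on some computed cases of the class; for further cases it may hold less often.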